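As drawn, `CC1[NH:9][N:8]1[CH3:6]` is a three-membered ring of one carbon and two nitrogens. The ring carbon bears a methyl group. N8 bears the methyl carbon C6, and N9 bears the hydrogen H9. The partner is `[O:2]=[CH2:5]`, whose carbon C5 carries only hydrogens beside the oxygen O2.

Which bonds must change? The products are `CC1[N:9]=[N:8]1` and `[OH:2][CH2:5][CH3:6]`. C5-C6 forms and O2-H9 forms. N8-C6 breaks and N9-H9 breaks. N9-N8 rises to a double bond, and C5-O2 drops to a single bond. The reacting atoms close a ring of six atoms at the transition state.

What would one expect from these structures alone? The forecaster reasoned that a hydrogen can bridge two atoms cheaply in a cyclic arrangement, while a saturated carbon was thought to lack that ability. It reasoned that the gain of the nitrogen-nitrogen double bond would help but would not make the step easy, so a very high barrier was expected. The forecaster argued that the methyl transfer would be the costly event. It reasoned that H9 could not leave N9 with profit until O2 had taken on alkoxide-like character, so N8-C6 was expected to change before O2-H9. The forecaster concluded that the saddle point should come late, with the hard bond change largely done there. It pictured the trailing hydrogen transfer as a second phase of the descent, so that the path would run in two stages.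

Two conventions come before the path itself. For the energies, energies are given in electronic energy at B3LYP-D3(BJ)/def2-SVP in the gas phase, unless something else is named, and a barrier is counted from the complex of the two partners. For the bonds, charges are IAO charges and bond orders are Wiberg bond orders in the IAO basis.

Where do the four bonds stand at the reactant end of the stretch? The things to look at are the length of N8-C6 and the distance from H9 to O2: at 1% of the stretch of the path in which the bonds change the electronic energy at B3LYP-D3(BJ)/def2-SVP in the gas phase is 25.6 kcal/mol above the complex of the two partners, with C5-C6 at 2.57 Å (bond order 0.03), O2-H9 at 1.69 Å (0.08), N8-C6 at 1.58 Å (0.98), N9-H9 at 1.03 Å (0.84).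

What to look at next is the methyl carbon between N8 and C5, and the hydrogen between N9 and O2, near the top of the profile. There, at 51% of that stretch the energy is 64.3 kcal/mol, with C5-C6 at 2.25 Å (bond order 0.36), O2-H9 at 1.35 Å (0.27), N8-C6 at 2.19 Å (0.47), N9-H9 at 1.13 Å (0.61).

Where does the transition state lie? The calculation locates it directly: the transition state comes at 52% of the stretch of the path in which the bonds change. On its position, the blind forecast that the transition state would be late does not hold: judged by how far the bond changes have come, the transition state is central.

Do the bonds change one by one? At the saddle point itself, N8-C6 is further along than O2-H9 at the transition state. Along the path, N8-C6 is half changed at 48% of the stretch of the path in which the bonds change, and O2-H9 is half changed at 56% of that stretch. Turning to the sequence: the blind forecast that N8-C6 would change before O2-H9 along the path has the numbers leaning its way: they put N8-C6 ahead, though not by enough on every measure for a firm call.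

Does the descent show a separate phase? The forecast that the path would run in two stages does not hold: the path has a single stage.

How high is the top? The path's own level yields a 64.4 kcal/mol barrier in electronic energy above the complex of the two partners at B3LYP-D3(BJ)/def2-SVP in the gas phase. A single-point energy on the same geometries comes out as a 75.2 kcal/mol barrier in electronic energy above the complex of the two partners at ωB97M-V/def2-TZVP//B3LYP-D3(BJ)/def2-SVP in the gas phase. As for the height, the blind forecast of 48.0 kcal/mol for the barrier in electronic energy above the complex of the two partners at B3LYP-D3(BJ)/def2-SVP in the gas phase came out 16.4 kcal/mol too low.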